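Start with the drawn reactant, `C/[N:2]=[N:7]/[C:5](N)=[CH2:1]`. C1 is a terminal methylene carbon, double-bonded to C5. C5 carries an amino group and is joined by a single bond to N7. N7 is double-bonded to N2, and N2 bears a methyl group. The four atoms C1, C5, N7 and N2 make an unbroken chain with a double bond at each end.

The product is `C[N:2]1[N:7]=[C:5](N)[CH2:1]1`. C1 and N2, the two ends of that chain, are now joined, so a ring of four atoms has closed. C1-N2 forms, and it is the only new bond. Inside the chain the double bonds move over by one place. C5-C1 drops to a single bond. C5-N7 rises to a double bond. N7-N2 drops to a single bond. The amino group stays on C5 and the methyl group stays on N2, so both sit on the ring in the product. At the transition state the reacting atoms form a ring of four atoms.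

That leaves plain questions for anyone who wants to know what this ring closure costs. How close do C1 and N2 stand at points along the way, and how much of a bond is there between them? Where on the path does the transition state lie? How high is the barrier?

Two conventions come in at this point. For the energies, the level is B3LYP-D3(BJ)/def2-SVP in the gas phase and the energies are given in electronic energy, unless something else is named; a barrier is counted from the minimum at the reactant end of the path. For the bonding, by bond order is meant the Wiberg bond order in the IAO basis, by charge the IAO charge.

The thing to watch in the molecule is the gap between the methylene carbon and the methyl-bearing nitrogen. Following the computed path from the reactant end, at 23% of the stretch of the path in which the bonds change the electronic energy at B3LYP-D3(BJ)/def2-SVP in the gas phase is 21.1 kcal/mol above the minimum at the reactant end of the path, with C1-N2 at 2.41 Å (bond order 0.19).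

Next, look at the same pair of atoms at the top of the profile, which also settles where the saddle point sits. According to the calculation, the transition state lies at 62% of the stretch of the path in which the bonds change. There, at 62% of the stretch of the path in which the bonds change the electronic energy at B3LYP-D3(BJ)/def2-SVP in the gas phase is 36.5 kcal/mol above the minimum at the reactant end of the path, with C1-N2 at 2.07 Å (bond order 0.61).

What about the new bond's own progress? In the computed bond orders, C1-N2 reaches half of its change at 57% of the stretch of the path in which the bonds change. As for the position of the saddle point, judged by how far the bond changes have come, the transition state is central. On the form of the profile, the path runs in one stage.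

That brings us to the height of the climb. The path's own level yields a barrier of 36.5 kcal/mol in electronic energy above the minimum at the reactant end of the path at B3LYP-D3(BJ)/def2-SVP in the gas phase. A single-point energy on the same geometries comes out as a barrier of 37.9 kcal/mol in electronic energy above the minimum at the reactant end of the path at ωB97M-V/def2-TZVP//B3LYP-D3(BJ)/def2-SVP in the gas phase.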